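I look at the drawing the forecaster saw: `CC[C:8](C)=[N+:6]=[N-:1].C[C:5]#[C:2]C=O>>CC[C@:8]1(C)[N:6]=[N:1][C:5](C)=[C:2]1C=O`. The forecaster thought that C8 was the nucleophilic carbon of the diazo group. It reasoned that the aldehyde on C2 left the alkyne electron-poor.

I stop and read the structures myself. The step drawn here, read from left to right, is a 1,3-dipolar cycloaddition of a diazo compound to an alkyne. Partner A is `CC[C:8](C)=[N+:6]=[N-:1]`, which bears N1, N6 and C8, and partner B is `C[C:5]#[C:2]C=O`, which bears C2 and C5. C8 carries a methyl group and an ethyl group. C2 carries the aldehyde. C5 carries a methyl group. Two bonds form, C8-C2 and N1-C5, and none breaks. C2-C5 is drawn triple on the left and double on the right. C8-N6 is drawn double on the left and single on the right. The ring of the drawn product has five atoms: C8, N6, N1, C5 and C2.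

Back to the forecast. The forecaster judged this pairing a poorer orbital match than the alternative one. The forecaster thought the contact of the disubstituted C8 with C2 would be the tighter one. It expected a barrier above that of a typical diazo addition to an activated alkyne. It expected C8-C2 to be clearly shorter than N1-C5 at the saddle point. It reasoned that a strongly exothermic ring closure would place the saddle point early. Both forming bonds should still be long there.

Now I turn to the calculation, one quantity at a time. I begin with the energies. The level is ωB97M-V/def2-TZVP//B3LYP-D3(BJ)/def2-SVP in the gas phase and the energies are given in electronic energy, unless something else is named; a barrier is counted from the separated molecules. The path has a single stage. Across the whole step I have a reaction energy of -64.8 kcal/mol in electronic energy between the separate, relaxed molecules of the two sides at ωB97M-V/def2-TZVP//B3LYP-D3(BJ)/def2-SVP in the gas phase. Next I split the climb into its parts. The 13.0 kcal/mol of electronic energy to distort partner A, the 10.8 kcal/mol of electronic energy to distort partner B and the electronic interaction energy of -21.0 kcal/mol between them add up to the barrier of 2.8 kcal/mol in electronic energy above the separated molecules at B3LYP-D3(BJ)/def2-SVP in the gas phase. Then I hold the geometries still and change the method. Keeping the structures of the saddle point and of the minima on both sides as B3LYP-D3(BJ)/def2-SVP gave them, the barrier in electronic energy above the separated molecules in the gas phase is 2.8 kcal/mol at B3LYP-D3(BJ)/def2-SVP, 6.3 kcal/mol at B3LYP-D3(BJ)/def2-TZVP, 6.2 kcal/mol at ωB97X-D/def2-SVP, 9.8 kcal/mol at ωB97X-D/def2-TZVP and 7.1 kcal/mol at ωB97M-V/def2-TZVP. The blind forecast of 15.0 kcal/mol for the barrier in electronic energy above the separated molecules at ωB97M-V/def2-TZVP//B3LYP-D3(BJ)/def2-SVP in the gas phase lies 7.9 kcal/mol over the calculated value.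

I move from energy to geometry. The optimised structure has a single imaginary frequency of 366i cm-1. I take the carbon-carbon contact now. The calculation places it as a C8-C2 distance of 2.30 Å at the transition state. The forecast of 2.25 Å for C8-C2 is 0.05 Å shorter than the calculated value and counts as a hit. I go over to the nitrogen side of the ring. There I read an N1-C5 distance of 2.37 Å. The forecast of 2.55 Å for N1-C5 is 0.18 Å longer than the calculated value. The finished ring carries a C8-C2 distance of 1.50 Å at the product end of the path and an N1-C5 distance of 1.44 Å.

Distances are one ruler and bond orders are another. The bond orders are of Wiberg's kind, in the IAO basis and the charges are IAO charges, at B3LYP-D3(BJ)/def2-SVP. I start with the two new bonds. The bond order of C8-C2 at the transition state, 0.26, and that of N1-C5, 0.22, are about the same. The three bonds already present stand as C8-N6 with a bond order of 1.31 at the transition state, C2-C5 with a bond order of 2.40 and N6-N1 with a bond order of 2.28. The motion along the saddle mode divides as well: C8-C2 makes up 58% of the stretching of the two forming bonds in the imaginary mode, and N1-C5 makes up 42% of the stretching of the two forming bonds in the imaginary mode. I note a synchronicity of 0.87 at the transition state.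

What about electrons between the partners? Partner A has given up 0.15 e of charge at the transition state, and partner B has taken up 0.15 e of charge at the transition state. The frontier orbitals come next. The gap from the HOMO of partner B to the LUMO of partner A at B3LYP-D3(BJ)/def2-SVP, 6.3 eV, is larger than the gap from the HOMO of partner A to the LUMO of partner B at B3LYP-D3(BJ)/def2-SVP, 3.5 eV.

How far have the two new bonds come? C8-C2 has covered 26% of the way to its product bond order at the transition state, and N1-C5 has covered 20% of the way to its product bond order. The two forming bonds have made 23% of their change in bond order on average. That leaves the position along the path: the blind forecast that the transition state would be early holds: the saddle point is early.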